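`CCC(=O)C1CC[C:3](=[O+:2][O-:9])CC1`

Study notes, one step, read off the drawing. The molecule is built on a six-membered carbon ring with two substituted positions across from each other. One bears a propanoyl group; the other is C3, which carries a chain of two oxygens, O2 then O9. The reaction: `CCC(=O)C1CC[C:3](=[O+:2][O-:9])CC1>>CCC(=O)C1CC[C:3]2(CC1)[O:2][O:9]2`. As drawn, from left to right, this step is a closure of a carbonyl oxide to a dioxirane. On the left, C3 is double-bonded to O2. O2 has a formal positive charge, O9 is the terminal oxygen with a formal negative charge, and the molecule as a whole is neutral. On the right stands one molecule again, made of the same atoms, and its formal charges are gone. The new bond is C3-O9, which closes onto the terminal oxygen. C3-O2 drops to a single bond. No bond breaks as drawn. C3 has three bonded neighbours on the left and four on the right, O9 being the new one. O9 has one bonded neighbour on the left and two on the right. The product has a three-membered ring of one carbon and two oxygens, and that ring shares its one carbon with the six-membered ring, a spiro centre. The level is B3LYP-D3(BJ)/def2-SVP in the gas phase, for geometries and harmonic frequencies too; a reaction energy here is the product side's energy less the reactant side's, taken between the reactant and the product, each at its lowest located minimum; throughout this class one molecule becomes another. This step's reaction energy: -20.1 kcal/mol in electronic energy, -19.7 kcal/mol with zero-point energy; the correction is +0.4 kcal/mol. The correction is a change in zero-point energy, the energy that every vibration keeps even at absolute zero: no molecule is gained or lost here, so the correction reflects stiffer or softer vibrations, not more or fewer of them. Over all 17,607 computed steps in which one molecule becomes another, whatever their class, none larger than 26 non-hydrogen atoms, the corrections centre on a median of 0.0 kcal/mol, with four in five between -0.9 kcal/mol and +1.9 kcal/mol; a step of an unknown class can go by the rule by the count of molecules: its electronic reaction energy alone, with a margin of 1.9 kcal/mol. Taken by itself, this class has 32 counted steps with a median correction of +0.6 kcal/mol, and +0.3 kcal/mol to +0.8 kcal/mol holds four in five; the step told here stands inside that range. To estimate the reaction energy with zero-point energy of a further step of this class, add 0.6 kcal/mol to its electronic reaction energy and allow a margin of 0.3 kcal/mol, that range's farthest reach from its median, which covers at least four in five of the counted steps; a margin here is on the correction alone, not on the reaction energy's own accuracy. Worked on this step, the rule by the count of molecules keeps -20.1 kcal/mol; the calculation has -19.7 kcal/mol; the two lie 0.4 kcal/mol apart, inside the count's margin of 1.9 kcal/mol. Worked with the class's median, -20.1 kcal/mol plus 0.6 kcal/mol comes to -19.5 kcal/mol, which lies 0.2 kcal/mol from the computed -19.7 kcal/mol, inside the class's margin of 0.3 kcal/mol; of the two the class's rule lands nearer.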